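Two bonds matter in `C([N:9](C)C)Cn1c(=O)/c(=C/c2ccc(F)c(F)c2)s/c1=C1/c2c(NC1=O)cc(F)cc2.C[CH2:5][Br:3]>>O=c1n(CC[N+:9](C)(C)[CH2:5]C)/c(=C2/C(=O)Nc3cc(F)ccc32)s/c1=C\c1ccc(F)c(c1)F.[Br-:3]`: N9-C5 has to form and C5-Br3 has to break. The step is a halide displacement at carbon by a tertiary amine. When I read a drawing like this, I look at the neighbours of the reacting atoms. N9 carries two methyl groups and a two-carbon chain, and that chain runs to the nitrogen of a five-membered ring that also holds a sulfur atom. N9 has three carbon neighbours in the reactant and four in the product, where it bears the formal plus charge. C5 is the methylene carbon of the bromoethane, and it carries a methyl group, two hydrogens and Br3. In the product Br3 is a bromide ion, bonded to nothing. The three fluorine atoms of the substrate all stand on its aromatic rings, several bonds away from N9.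

That leaves some plain questions. How close is N9 to C5 at the transition state, and how stretched is C5-Br3? Which partner gives up electrons? What is the barrier?

For reference, the reactant bromoethane has C5-Br3 at 1.96 Å at the start of the path, and the product has N9-C5 measuring 1.52 Å at the end of the path. The calculated structure between those two pictures has 1.97 Å for N9-C5 and 2.54 Å for C5-Br3 at the transition state.

How much bonding do those distances carry? Here Wiberg bond orders and charges come from GFN2-xTB. That structure has N9-C5 with a bond order of 0.37 in the transition state and C5-Br3 with a bond order of 0.51.

Now the electrons: which molecule supplies them? On charge, the substrate has given up charge at the saddle point, and the bromoethane has taken up charge at the saddle point.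

What remains is the price of reaching that structure. The origin of coordinates and energies is a neural network potential, OrbMol v2. For the number that matters to me, barriers start from the separated molecules, in gas-phase electronic energy, where nothing else is named. The calculation puts this step at a 25.3 kcal/mol barrier. The path was traced from one initial conformer. The potential was built to copy ωB97M-V with def2-TZVPD.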